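In `O=[S:1]1(=O)[CH2:9][CH:7]=[C:3](Cl)[C@H:4]1c1ccccc1>>O=[S:1]=O.Cl/[C:3]([CH:7]=[CH2:9])=[CH:4]/c1ccccc1`, the left-hand structure is a five-membered ring of one sulfur and four carbons. S1 carries two oxo oxygens and is bonded to C9 and C4, the two ring carbons at its sides. C9 is a plain methylene group with no substituent. C4 bears one hydrogen and the phenyl group, and it is the one stereocentre of the molecule. C3, next to C4, bears the chlorine, and C7, next to C9, bears one hydrogen; these two carbons share the only carbon-carbon double bond of the ring. Each carbon on sulfur therefore stands next to one end of that double bond, and the two sides of the ring are unlike: on one a methylene group, on the other a carbon with the phenyl group and a chlorine-bearing neighbour.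

The right-hand side shows what must change. Sulfur leaves with both its oxygens as `O=[S:1]=O`, so two bonds break, C9-S1 and C4-S1, and the ring opens. The four carbons remain a chain, C9, C7, C3, C4 in that order, and they make up the open diene `[CH2:9]=[CH:7]/[C:3](Cl)=[CH:4]\c1ccccc1`. C9-C7 rises to a double bond, C3-C4 rises to a double bond, and C7-C3 drops to a single bond. The chlorine stays on C3 and the phenyl group stays on C4, so the phenyl group is conjugated with the diene, and C9 is now its methylene end. C4 is no stereocentre in the product: it is a doubly bonded carbon with one hydrogen and the phenyl group, and the C3-C4 double bond as drawn has the chlorine and the phenyl group on opposite sides. How high is the barrier to this loss of sulfur dioxide?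

Each number in a solvent rests on single points at the gas-phase geometries, in electronic energy at B3LYP-D3(BJ)/def2-SVP, and is set against the gas phase; the barrier is counted from the minimum at the reactant end of the path; up to 0.5 kcal/mol counts as about the same. The calculation gives a barrier of 19.7 kcal/mol in the gas phase for this step. In acetonitrile the conductor-like model raises the barrier by 1.8 kcal/mol and SMD raises it by 1.8 kcal/mol. In toluene the conductor-like model raises the barrier by 1.0 kcal/mol and SMD raises it by 0.7 kcal/mol. Of the two solvents in the conductor-like model, acetonitrile gives the higher barrier, by 0.8 kcal/mol. By charge is meant the IAO charge. The labelled atoms, as drawn, are S1, C9, C7, C3 and C4: C9-S1 and C4-S1 break, C9-C7 and C3-C4 rise to double bonds, and C7-C3 drops to a single bond. The labelled atoms bear 0.63 e less charge, whatever its sign, at the transition state than at the reactant end of the path. Of every 100 steps computed alike whose labelled atoms bear over 0.10 e less charge, signs aside, at the transition state, acetonitrile in the conductor-like model lowers the barrier in 31, leaves it about the same in 36 and raises it in 33: this step is one of the 33 with the higher barrier; in SMD acetonitrile raises this step's barrier. B3LYP-D3(BJ)/def2-SVP puts this step's gas-phase barrier too low: on the same geometries ωB97M-V/def2-TZVP gives 34.7 kcal/mol.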